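The forecaster thought first of a cyano group turning round in place on one carbon. The structures say as much when read plainly. The starting material `CN1C[C@H:3]1[C:1]#[N:7]` is a three-membered ring holding a nitrogen with a methyl group, and the ring carbon C3 carries the cyano group through its carbon end, C1. In `[C-:1]#[N+:7][C@@H:3]1CN1C` the same ring carbon holds the group through its nitrogen end, N7. So C3-C1 breaks and C3-N7 forms, and the rest of the drawn skeleton stays as it is. The three reacting atoms make up a triangle at the top of the path.

The forecaster pictured that triangle as a close pair of charges. It reasoned that C3 would take on the character of a cation, and that the cyano fragment would lie sideways across it as an anion with both ends partly held. On the height of the barrier, the forecaster argued that anything steadying a positive C3 should bring the barrier down. The ring nitrogen next to C3 was thought to help with its lone pair, but the forecaster judged that this lone pair would be poorly lined up inside the small ring. It therefore expected a barrier only slightly under that of a plain alkyl nitrile, which it assumed to be very high. On the look of the saddle point, the forecaster held that the product would be the less stable isomer, so the transition state should lie toward the product side. From this it expected both partial bonds to be long, with the bond to N7 expected to be the shorter of the two.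

Now to the geometry that the calculation gives. The bond that has to go starts with C3-C1 measuring 1.45 Å at the reactant end of the path, and the bond that replaces it ends with C3-N7 measuring 1.40 Å at the product end of the path. At the saddle point the calculation finds 1.84 Å for C3-N7 and 1.74 Å for C3-C1 at the transition state. The structure there has a single imaginary frequency of 438i cm-1, and C3-N7 makes up 71% of the stretching of the two forming and breaking bonds in the imaginary mode. As for the course of the path, the path has a single stage.

How much bonding does the triangle keep? A word on definitions comes in here: the charges are IAO charges and the bond orders are of Wiberg's kind, in the IAO basis, at B3LYP-D3(BJ)/def2-SVP. The calculation gives a bond order of 0.58 for C3-C1 at the transition state and a bond order of 0.41 for C3-N7. Counted as progress, the two forming and breaking bonds have made 43% of their change in bond order on average.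

The picture of a pair of charges can be held against the atomic charges. At the start the calculation has C3 with a charge of -0.07 e at the reactant end of the path and C1 with a charge of 0.13 e. At the saddle point it has C3 with a charge of 0.07 e at the transition state and C1 with a charge of -0.07 e. The nitrogen end shows N7 with a charge of -0.20 e.

That leaves the energies, and their convention has to be fixed: barriers are counted from the minimum at the reactant end of the path; unless something else is named they are given in electronic energy, in the gas phase, at ωB97M-V/def2-TZVP//B3LYP-D3(BJ)/def2-SVP. For the climb to the triangle, the same saddle point gives a barrier in electronic energy above the minimum at the reactant end of the path in the gas phase of 61.9 kcal/mol at B3LYP-D3(BJ)/def2-SVP, 58.6 kcal/mol at M06-2X/def2-TZVP and 57.9 kcal/mol at ωB97M-V/def2-TZVP. For the whole step the calculation gives a reaction energy of 19.1 kcal/mol in electronic energy between the minima at the two ends of the path at ωB97M-V/def2-TZVP//B3LYP-D3(BJ)/def2-SVP in the gas phase.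

The guesses can now be taken one at a time. On the height: the blind forecast of 58.0 kcal/mol for the barrier in electronic energy above the minimum at the reactant end of the path at ωB97M-V/def2-TZVP//B3LYP-D3(BJ)/def2-SVP in the gas phase came out 0.1 kcal/mol too high, which counts as a hit. On the new bond: the blind forecast of 1.82 Å for C3-N7 at the transition state came out 0.02 Å too short, which counts as a hit. On the old bond: the forecast of 1.90 Å for C3-C1 came out 0.16 Å too long. On where the saddle point lies along the path: the blind forecast that the transition state would be late does not hold: the saddle point is central.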